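Which bonds have to be made and broken in `C[N+:2]([B-:9](F)(F)[CH2:3][C:5](c1cccnc1)=[CH2:1])=[CH2:7]>>C[N:2]([B:9](F)F)[CH2:7][CH2:1][C:5](c1cccnc1)=[CH2:3]`? C1-C7 forms and C3-B9 breaks. As drawn, from left to right, this step is a transfer of the allyl group from boron to the imine carbon within the adduct of an allylborane with an imine, over a ring of six, giving an aminoborane.

Start with the reactant. What sits on boron? B9 carries two fluorines, the methylene carbon C3 and N2, and it bears a formal negative charge. What sits on nitrogen? N2 carries a methyl group, B9 and a double bond to the methylene carbon C7, and it bears a formal positive charge. From C3 you reach C5, which holds a pyridine ring, joined through the ring carbon meta to the ring nitrogen, and a double bond to the methylene end C1. Each of C1 and C7 carries two hydrogens, and the new bond joins these two carbons, one from the allyl part and one from the carbon-nitrogen double bond.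

Now turn to the product. Where have the double bonds gone? C1-C5 drops to a single bond, N2-C7 drops to a single bond, and C5-C3 rises to a double bond. You now find C3 as the methylene end on C5, and C7 and C1 form a chain of two carbons between N2 and C5. In the product B9 has three partners, two fluorines and N2, and N2 has three, the methyl group, B9 and C7; neither atom bears a formal charge.

A barrier is counted from the reactant at its lowest located minimum; one level serves throughout, B3LYP-D3(BJ)/def2-SVP, and the energies are electronic; no structure was relaxed in a solvent model: each such model acts on the gas-phase geometries as they are. In the gas phase this step's barrier is 4.2 kcal/mol; in a conductor-like polarizable continuum model of acetonitrile it is 5.8 kcal/mol; the shift with the change of medium is +1.6 kcal/mol. Taking the 81 counted steps of the class together, this change of medium moves the barrier by +2.1 kcal/mol in the median; +0.9 kcal/mol to +3.2 kcal/mol covers eight of ten steps; this step, itself counted, lies within that span. Should a further step of the class come up, the barrier in the gas phase plus 2.1 kcal/mol serves as the estimate of the one in the conductor-like model of acetonitrile; the margin that goes with the estimate is 1.2 kcal/mol, the span's greatest distance from the median; such a margin leaves the continuum model's own error aside; more than half of the median shift is margin here (1.2 kcal/mol of 2.1 kcal/mol): the direction carries to a further step, the size much less so. With this step's own numbers the rule reads 4.2 kcal/mol plus 2.1 kcal/mol, or 6.3 kcal/mol, beside 5.8 kcal/mol computed in the conductor-like model of acetonitrile; the gap, 0.5 kcal/mol, lies inside the margin; without the 2.1 kcal/mol of the rule the gap is 1.6 kcal/mol.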